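Which groups sit on the reacting atoms? The methyl member joins the diene `C=C/C=C/C` to the aldehyde `O=CCc1cccc(F)c1`, drawn with its labels as `C/[CH:8]=[CH:9]/[CH:2]=[CH2:5].Fc1cccc(C[CH:1]=[O:6])c1>>C[C@H:8]1[CH:9]=[CH:2][CH2:5][O:6][C@@H:1]1Cc1cccc(F)c1`. The bromo member has the diene `[CH2:5]=[CH:2]/[CH:9]=[CH:8]/Br` in place of the first partner. The one group that differs stands on C8, an atom that gains a bond. C8-C1 forms at that end of the diene, and C5-O6 forms at the other end. C9-C2 rises to a double bond. C8-C9 drops to a single bond, C2-C5 drops to a single bond, and C1-O6 drops to a single bond.

What should the change do to the barrier? From the structures, the forecaster reasoned that the diene would push electron density into the carbonyl carbon C1. The group on C8 should then matter most. A methyl group was expected to act as a mild donor and to ease the formation of C8-C1. A bromine should pull density away by induction and give only part of it back, and that should make the approach to C1 harder. The forecaster concluded that the methyl member would have the lower barrier. It judged that neither group would be a strong perturbation of the diene, and that the gap should stay in keeping with this.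

What follows is electronic energy at ωB97M-V/def2-TZVP on geometries from B3LYP-D3(BJ)/def2-SVP in the gas phase, with each barrier counted from the separated molecules, wherever nothing else is named. Each member's transition state is the exo one; the endo paths are not compared here. On the order of the two members, the blind forecast that the methyl member would have the lower barrier does not hold: the barrier in electronic energy above the separated molecules at ωB97M-V/def2-TZVP//B3LYP-D3(BJ)/def2-SVP in the gas phase for the methyl member, 26.2 kcal/mol, is higher than that for the bromo member, 23.6 kcal/mol. The blind forecast of 2.0 kcal/mol for the gap by which the methyl member would lie below the other, both barriers taken in electronic energy above the separated molecules at ωB97M-V/def2-TZVP//B3LYP-D3(BJ)/def2-SVP in the gas phase, came out 4.6 kcal/mol too large.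

How far apart do the two barriers lie? In the calculation, the barrier in electronic energy above the separated molecules at ωB97M-V/def2-TZVP//B3LYP-D3(BJ)/def2-SVP in the gas phase of the bromo member lies 2.6 kcal/mol below that of the methyl member.

What do the transition states show at the atom that carries the group? Charges are IAO charges and bond orders are Wiberg bond orders in the IAO basis, at B3LYP-D3(BJ)/def2-SVP. At C8, the charge on C8 at the transition state of the bromo member, -0.22 e, is more negative than that at the transition state of the methyl member, -0.14 e.

And the two new bonds, with the other reacting atoms? The two members are about the same in the C8-C1 distance, the C5-O6 distance, the charge on C5, the charge on C1 and the charge on O6, all at the transition state. As for the place on the path, the transition state is central in both members.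

Where does the step end? For the two products, the reaction energy in electronic energy between the separate, relaxed molecules of the two sides at ωB97M-V/def2-TZVP//B3LYP-D3(BJ)/def2-SVP in the gas phase for the bromo member, -31.3 kcal/mol, is lower than that for the methyl member, -26.9 kcal/mol.

How far does the difference between the two barriers hang on the method? The barrier in electronic energy above the separated molecules at B3LYP-D3(BJ)/def2-SVP in the gas phase for the bromo member, 16.9 kcal/mol, is lower than that for the methyl member, 19.7 kcal/mol.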